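Starting materials: `N#C[C:4]([CH:3]=[CH2:1])=[CH2:2]` and `COC[CH:5]=[S:8]`. In the diene the cyano group sits on C4, one of the two inner carbons; C3, the other inner carbon, carries a hydrogen. C1 and C2 are the two methylene ends, with C2 bonded to C4 and C1 bonded to C3. In the dienophile, C5 carries the methoxymethyl group and a hydrogen, and it is double-bonded to S8.

The diene has two different ends and the dienophile has two different ends, one carbon and one sulfur. That leaves two ways to close a ring. Sulfur can go to C1: C2-C5 forms and C1-S8 forms, giving `COC[C@@H:5]1[CH2:2][C:4](C#N)=[CH:3][CH2:1][S:8]1`. Or sulfur can go to C2, the end next to the cyano-bearing carbon: C1-C5 forms and C2-S8 forms, giving `COC[C@H:5]1[CH2:1][CH:3]=[C:4](C#N)[CH2:2][S:8]1`. Either way a ring of six atoms closes. In both drawings C4-C3 rises to a double bond, C2-C4 drops to a single bond, C3-C1 drops to a single bond and C5-S8 drops to a single bond.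

Each closure then goes by two names, exo and endo, with methoxymethyl as the reference group. That makes four paths from one pair of molecules. In the path names, opposite means S8 goes to C1 and near means S8 goes to C2.

Open questions. How far have the forming bonds come at each transition state? How high is each barrier? Do the two endo paths differ, and by how much? Do the four paths end at different reaction energies?

Progress next. The bond orders are of Wiberg's kind, in the IAO basis, at B3LYP-D3(BJ)/def2-SVP. Path by path, then. C2-C5 stands at 30% of its change in bond order at the transition state of the exo sulfur opposite inner substituent path, and C1-S8 stands at 30% of its change in bond order. Move S8 to C2, keeping the exo name: C1-C5 stands at 26% of its change in bond order at the transition state of the exo sulfur near inner substituent path, and C2-S8 stands at 36% of its change in bond order. Now the endo name, with S8 back on C1: C2-C5 stands at 30% of its change in bond order at the transition state of the endo sulfur opposite inner substituent path, and C1-S8 stands at 24% of its change in bond order. And the endo name with S8 on C2: C1-C5 stands at 28% of its change in bond order at the transition state of the endo sulfur near inner substituent path, and C2-S8 stands at 29% of its change in bond order.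

Now the heights. Energies are given in electronic energy at ωB97M-V/def2-TZVP//B3LYP-D3(BJ)/def2-SVP in the gas phase and a barrier is counted from the separated molecules, unless something else is named. Across the four paths, in rising order of the barrier in electronic energy above the separated molecules at ωB97M-V/def2-TZVP//B3LYP-D3(BJ)/def2-SVP in the gas phase: the endo sulfur opposite inner substituent path, 5.3 kcal/mol; the endo sulfur near inner substituent path, 6.4 kcal/mol; the exo sulfur opposite inner substituent path, 9.0 kcal/mol, and the exo sulfur near inner substituent path, 9.2 kcal/mol, about the same. The series spans a range of 3.9 kcal/mol between the lowest and the highest value of the barrier in electronic energy above the separated molecules at ωB97M-V/def2-TZVP//B3LYP-D3(BJ)/def2-SVP in the gas phase in the series.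

Now the endo pair. The endo sulfur opposite inner substituent path is favoured over the endo sulfur near inner substituent path, of the paths computed. For that pair, the barrier in electronic energy above the separated molecules at ωB97M-V/def2-TZVP//B3LYP-D3(BJ)/def2-SVP in the gas phase of the endo sulfur opposite inner substituent path lies 1.1 kcal/mol below that of the endo sulfur near inner substituent path. Turning to the exo paths with S8 on C1, the barrier in electronic energy above the separated molecules at ωB97M-V/def2-TZVP//B3LYP-D3(BJ)/def2-SVP in the gas phase of the endo sulfur opposite inner substituent path lies 3.7 kcal/mol below that of the exo sulfur opposite inner substituent path. And with S8 on C2, the barrier in electronic energy above the separated molecules at ωB97M-V/def2-TZVP//B3LYP-D3(BJ)/def2-SVP in the gas phase of the endo sulfur opposite inner substituent path lies 3.9 kcal/mol below that of the exo sulfur near inner substituent path.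

What about the products? In rising order of the reaction energy in electronic energy between the separate, relaxed molecules of the two sides at ωB97M-V/def2-TZVP//B3LYP-D3(BJ)/def2-SVP in the gas phase: the endo sulfur near inner substituent path, -47.4 kcal/mol, and the endo sulfur opposite inner substituent path, -47.4 kcal/mol, and the exo sulfur near inner substituent path, -47.4 kcal/mol, and the exo sulfur opposite inner substituent path, -47.4 kcal/mol, about the same.

Next, what sets the saddle points apart. How evenly do the two new bonds form at each one? In rising order of the synchronicity at the transition state: the exo sulfur near inner substituent path, 0.83; the endo sulfur opposite inner substituent path, 0.89; the endo sulfur near inner substituent path, 0.98, and the exo sulfur opposite inner substituent path, 0.99, about the same. Two of the paths in detail: at the transition state of the exo sulfur opposite inner substituent path, C2-C5 and C1-S8 are about equally far along, and at the transition state of the endo sulfur near inner substituent path, C2-S8 and C1-C5 are about equally far along. Where on the path do the saddle points stand? The transition state is early in all four paths.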